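Which bonds have to be made and which broken in `C[N:7]=[N+:6]=[N-:8].Fc1ccc(C[C:9]#[CH:2])cc1>>C[n:7]1[n:6][n:8][cH:2][c:9]1Cc1ccc(F)cc1`?

Two bonds have to be made, N7-C9 and N8-C2, and the drawing shows no bond that breaks. The step drawn here, read from left to right, is a 1,3-dipolar cycloaddition of an azide to an alkyne.

Let us take the molecules in turn. On the left stands methyl azide, a chain of three nitrogens. N7 carries the methyl group and is double-bonded to N6, which bears the formal positive charge, and N6 is double-bonded to N8, which bears the formal negative charge. The other molecule is a terminal alkyne. C2 carries a hydrogen and is triple-bonded to C9, and C9 carries a methylene group leading to a benzene ring with fluorine para to that methylene.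

On the right stands a single molecule, a triazole: a five-membered ring of three nitrogens and two carbons, with no formal charges. Going round from N7, the ring runs through N6, N8, C2 and C9 and back to N7. N7-N6, a double bond on the left, and C9-C2, a triple bond on the left, are ring bonds on the right. The methyl group on N7 and the fluorobenzyl group on C9 stand on neighbouring ring atoms, and C2, bonded to N8, carries the ring's one hydrogen.

Each reaction energy is taken between the separate, relaxed molecules of the two sides; electronic energies in the gas phase are used throughout; the two levels differ in how the energy is computed, not in the structures: the geometries are those of B3LYP-D3(BJ)/def2-SVP. The reaction energy of this step is -69.7 kcal/mol at B3LYP/def2-SVP, -76.8 kcal/mol at B3LYP-D3(BJ)/def2-SVP: a shift of -7.1 kcal/mol. Over 427 counted steps of this class, the same change of level shifts the reaction energy by -6.7 kcal/mol in the median, by -8.2 kcal/mol to -5.3 kcal/mol in eight of ten; among those counted, this step lies inside that span. On a further step of the class, the estimate of the reaction energy at B3LYP-D3(BJ)/def2-SVP is the value at B3LYP/def2-SVP less 6.7 kcal/mol, allowing 1.5 kcal/mol (how far that span reaches from its median); the margin tells how well the one level can stand in for the other in this class, not how accurate either is. Applied to this step, the rule turns -69.7 kcal/mol into -76.4 kcal/mol (less 6.7 kcal/mol); the value computed at B3LYP-D3(BJ)/def2-SVP is -76.8 kcal/mol; the difference, 0.4 kcal/mol, is inside the margin.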